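I start at the reactant end, with both molecules as drawn. The whole step reads `C[N-:1][N+:4]#[C:8]C(F)(F)F.Brc1ccc(C[C:9]#[CH:7])cc1>>C[n:1]1[n:4][c:8](C(F)(F)F)[c:9](Cc2ccc(Br)cc2)[cH:7]1`. The left partner is `C[N-:1][N+:4]#[C:8]C(F)(F)F`. N1 carries the methyl group and a formal minus charge. N4 carries a formal plus charge and shares a triple bond with C8. C8 bears the trifluoromethyl group. That gives me a chain of three atoms: N1, N4, C8. The other partner is `[CH:7]#[C:9]Cc1ccc(Br)cc1`. C9 and C7 share a triple bond. C7 is the terminal carbon and holds a hydrogen. C9 carries a methylene group, and that group links to a benzene ring with a bromine opposite. The product is `Cn1cc(Cc2ccc(Br)cc2)c(C(F)(F)F)n1`.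

The step drawn here, read from left to right, is a 1,3-dipolar cycloaddition of a nitrile imine to an alkyne.

Now I read the connections. Two bonds form: C8-C9 and N1-C7. C8 goes to the inner carbon of the triple bond, and N1 goes to the terminal one. So the trifluoromethyl group and the methylene group land on neighbouring ring carbons, and C7 keeps its hydrogen beside N1. Three atoms plus two make a five-membered ring in the product: N1, N4, C8, C9, C7. The formal charges on N1 and N4 are gone from the drawing. That settles the structures.

I fix my terms now: barriers are counted from the complex of the two partners; unless something else is named they are given in electronic energy, in the gas phase, at B3LYP-D3(BJ)/def2-SVP. For the bonds, the bond orders are of Wiberg's kind, in the IAO basis. Along the path the bonds change in one stage.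

Where does the transition state lie? The transition state comes at 22% of the stretch of the path in which the bonds change. How far have the two new bonds come there? The two forming bonds have made 16% of their change in bond order at the transition state, on average: by that measure (under 40% early, over 60% late) it is early; where it lies on the way, in per cent of the stretch, is another measure.

How high does the transition state stand? The calculation finds a barrier in electronic energy above the complex of the two partners at B3LYP-D3(BJ)/def2-SVP in the gas phase that comes to 11.8 kcal/mol. Beside it stands a barrier in electronic energy above the complex of the two partners at ωB97M-V/def2-TZVP//B3LYP-D3(BJ)/def2-SVP in the gas phase that comes to 14.0 kcal/mol.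

I move on along the path. What do C8-C9 and N1-C7 look like in this region? 25% into the stretch of the path in which the bonds change, the electronic energy at B3LYP-D3(BJ)/def2-SVP in the gas phase stands at 11.6 kcal/mol above the complex of the two partners; C8-C9 is 2.32 Å long (bond order 0.25), N1-C7 is 2.35 Å long (0.24).

I keep my eye on the same two bonds. What are C8-C9 and N1-C7 like close to the end of the stretch? 97% into that stretch the energy stands at -88.7 kcal/mol; C8-C9 is 1.48 Å long (bond order 1.21), N1-C7 is 1.43 Å long (1.18). Still, the point at 97% of that stretch is not the path's end: its energy stands 19.2 kcal/mol above the minimum at the product end of the path. For the step as a whole the calculation gives a -107.9 kcal/mol reaction energy in electronic energy between the minima at the two ends of the path at B3LYP-D3(BJ)/def2-SVP in the gas phase.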